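I start with the drawing: `CC(C)[S@@:8](=[O:2])[S:4][CH2:7]C1OCCO1>>CC(C)[S:8][OH:2].C1COC([CH:7]=[S:4])O1`. S8 carries an isopropyl group and the doubly bonded O2, and it is also bonded to S4. S4 is bonded to C7. C7 carries H7 and a dioxolane ring.

I commit to the bond changes now. H7-O2 forms. H7-C7 breaks. S4-S8 breaks. C7-S4 rises to a double bond, and S8-O2 drops to a single bond. The reacting atoms S8, O2, H7, C7 and S4 make a ring of five atoms at the transition state. The step drawn here, read from left to right, is a syn elimination of a thiosulfinate over five centres, giving a thiocarbonyl compound and a sulfenic acid.

That gives me one saddle point. What height do I write down for it? Does that height change when I change the kind of energy, the level or the medium? I need a convention before I can answer. Here the level is ωB97M-V/def2-TZVP//B3LYP-D3(BJ)/def2-SVP in the gas phase, energies are told in electronic energy and a barrier is measured from the reactant at its lowest located minimum, save where something else is named. The calculation finds a 28.5 kcal/mol barrier above the reactant at its lowest located minimum, in electronic energy at ωB97M-V/def2-TZVP//B3LYP-D3(BJ)/def2-SVP in the gas phase. That is my anchor.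

Now the kinds of energy, one at a time. Zero-point energy is the vibrational energy that a molecule keeps even in its lowest state. I include it and have a 24.6 kcal/mol barrier above the reactant at its lowest located minimum, in electronic energy with zero-point energy at ωB97M-V/def2-TZVP//B3LYP-D3(BJ)/def2-SVP in the gas phase. I move on to enthalpy, where I have a 24.5 kcal/mol barrier above the reactant at its lowest located minimum, in enthalpy at ωB97M-V/def2-TZVP//B3LYP-D3(BJ)/def2-SVP in the gas phase. In the harmonic treatment I write down a 23.8 kcal/mol barrier above the reactant at its lowest located minimum, in free energy (harmonic, 1 atm) at ωB97M-V/def2-TZVP//B3LYP-D3(BJ)/def2-SVP in the gas phase. Then I change how the low modes are handled, and I write down a 24.4 kcal/mol barrier above the reactant at its lowest located minimum, in free energy (low modes after Grimme, 1 atm) at ωB97M-V/def2-TZVP//B3LYP-D3(BJ)/def2-SVP in the gas phase. What about the standard state? I switch it in the harmonic treatment and get a 23.8 kcal/mol barrier above the reactant at its lowest located minimum, in free energy (harmonic, 1 M) at ωB97M-V/def2-TZVP//B3LYP-D3(BJ)/def2-SVP in the gas phase. I switch it again with the treatment of the low modes in place, and I arrive at a 24.4 kcal/mol barrier above the reactant at its lowest located minimum, in free energy (low modes after Grimme, 1 M) at ωB97M-V/def2-TZVP//B3LYP-D3(BJ)/def2-SVP in the gas phase.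

Next question: what do other levels say on the very same geometries? I keep the structures fixed and change only the energy method. With the saddle point and the minima on both sides kept as optimised at B3LYP-D3(BJ)/def2-SVP, the barrier in electronic energy above the reactant at its lowest located minimum in the gas phase comes to 19.9 kcal/mol at B3LYP-D3(BJ)/def2-SVP, 23.2 kcal/mol at M06-2X/6-311+G(d,p), 27.2 kcal/mol at M06-2X/def2-TZVP and 28.5 kcal/mol at ωB97M-V/def2-TZVP. Now each shift against the level of the geometries, one at a time. Set against B3LYP-D3(BJ)/def2-SVP, M06-2X/6-311+G(d,p)//B3LYP-D3(BJ)/def2-SVP raises the barrier, counted from the reactant at its lowest located minimum, by 3.3 kcal/mol; both barriers are in electronic energy in the gas phase. I treat the next one the same way. Set against B3LYP-D3(BJ)/def2-SVP, M06-2X/def2-TZVP//B3LYP-D3(BJ)/def2-SVP raises the barrier, counted from the reactant at its lowest located minimum, by 7.3 kcal/mol; both barriers are in electronic energy in the gas phase.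

The medium is the last thing I vary. Two solvents and two continuum models give me four cases, and I take them one solvent at a time. The barrier, counted from the reactant at its lowest located minimum, moves by 0.5 kcal/mol on the way from the gas phase into a conductor-like polarizable continuum model of acetonitrile, at B3LYP-D3(BJ)/def2-SVP, in electronic energy: the two values count as about the same. I keep that solvent and change the model. The barrier, counted from the reactant at its lowest located minimum, falls by 1.1 kcal/mol on the way from the gas phase into the SMD (solvation model based on density) continuum model of acetonitrile, at B3LYP-D3(BJ)/def2-SVP, in electronic energy. Then I turn to the other solvent. The barrier, counted from the reactant at its lowest located minimum, moves by 0.2 kcal/mol on the way from the gas phase into a conductor-like polarizable continuum model of toluene, at B3LYP-D3(BJ)/def2-SVP, in electronic energy: the two values count as about the same. Again I change the model. The barrier, counted from the reactant at its lowest located minimum, moves by 0.9 kcal/mol on the way from the gas phase into the SMD (solvation model based on density) continuum model of toluene, at B3LYP-D3(BJ)/def2-SVP, in electronic energy: the two values count as about the same.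

Where does the step lead? It ends at the two products, `CC(C)SO` and `S=CC1OCCO1`. The step has an 8.7 kcal/mol reaction energy between the minima at the two ends of the path, in electronic energy at B3LYP-D3(BJ)/def2-SVP in the gas phase. The path shows an 18.4 kcal/mol reaction energy between the minima at the two ends of the path, in electronic energy at ωB97M-V/def2-TZVP//B3LYP-D3(BJ)/def2-SVP in the gas phase.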